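`C/[C:7]([N:6]=[N+:4]=[N-:3])=[N:2]\c1ccc(C(F)F)cc1`

The question is which barrier, which N2-N3 distance at the transition state and which kind of transition state belong to the step `C/[C:7]([N:6]=[N+:4]=[N-:3])=[N:2]\c1ccc(C(F)F)cc1>>C[c:7]1[n:6][n:4][n:3][n:2]1-c1ccc(C(F)F)cc1`.

On seeing the structures, the forecaster thought that the price of this step would lie in bending the azide group toward N2 and in twisting the imine until N2 and N3 come into bonding range. As drawn, from left to right, this step is an azide-tetrazole ring closure. In the reactant, C7 carries the methyl group, N2 carries the aryl ring, and N6, N4 and N3 make up the azide group. The aryl ring has a difluoromethyl group para to N2. N2-N3 is the one bond that forms, and no bond breaks. The product is drawn with a five-membered ring of one carbon and four nitrogens.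

The forecaster reasoned that this price would be set against the gain of the new ring at the end of the step. The forecaster assumed that the reactant as drawn could close directly. That should confine the barrier to the electronic reorganization itself. The methyl group on C7 was thought to be a mild donor that would raise the nucleophilic character of N2 slightly. The difluoromethyl group was thought to pull density from N2, and that should slow the attack of its lone pair on N3. Since this effect must pass through a ring, it should add only a little to the barrier. The forecaster reasoned that a strongly downhill step should have an early transition state. The forecaster pictured the azide group still close to linear there, with the ring only loosely closed. The forming N2-N3 bond should still be long at that point.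

Turning to the calculation, what follows is electronic energy at ωB97M-V/def2-TZVP on geometries from B3LYP-D3(BJ)/def2-SVP in the gas phase wherever nothing else is named, with each barrier counted from the minimum at the reactant end of the path. For this ring closure the calculation finds a barrier in electronic energy above the minimum at the reactant end of the path at ωB97M-V/def2-TZVP//B3LYP-D3(BJ)/def2-SVP in the gas phase that comes to 15.3 kcal/mol. The blind forecast of 18.0 kcal/mol for the barrier in electronic energy above the minimum at the reactant end of the path at ωB97M-V/def2-TZVP//B3LYP-D3(BJ)/def2-SVP in the gas phase was 2.7 kcal/mol too high. The same path has a reaction energy in electronic energy between the minima at the two ends of the path at ωB97M-V/def2-TZVP//B3LYP-D3(BJ)/def2-SVP in the gas phase that comes to -17.0 kcal/mol.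

Next comes the forming bond. It reaches an N2-N3 distance of 1.36 Å at the product end of the path, and the optimised structure of the saddle point has an N2-N3 distance of 2.15 Å at the transition state. The forecast of 2.10 Å for N2-N3 was 0.05 Å too short, which counts as a hit.

Charges are IAO charges and bond orders are Wiberg bond orders in the IAO basis, at B3LYP-D3(BJ)/def2-SVP. The new link shows an N2-N3 bond order of 0.33 at the transition state, and N2-N3 has made 25% of its change in bond order. The chain of the ring shows a C7-N6 bond order of 1.16, an N2-C7 bond order of 1.67 and an N4-N3 bond order of 2.21. Along the path the bonds change in one stage. The blind forecast that the transition state would be early holds: this is an early transition state.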